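`c1cncc([S@@:2]([S:3][CH3:9])=[O:1])c1`

A methyl group sits on S3 and a pyridine ring on S2, and S2 also carries O1 through a double bond: `c1cncc([S@@:2]([S:3][CH3:9])=[O:1])c1>>[CH2:9]=[S:3].c1cncc([S:2][OH:1])c1`.

The step drawn here, read from left to right, is a syn elimination of a thiosulfinate over five centres, giving a thiocarbonyl compound and a sulfenic acid.

What is each molecule? The reactant `[CH3:9][S:3][S@@:2](=[O:1])c1cccnc1` is a neutral molecule in which S2 and S3 are joined to each other. The ring is attached to S2 through a carbon two bonds from the ring nitrogen. S2 has three bonded partners and is drawn as a stereocentre. H9 is one of the three hydrogens on C9. The product side holds two neutral molecules. In `[CH2:9]=[S:3]`, C9 has two hydrogens and S3 is its only other partner. In `[OH:1][S:2]c1cccnc1`, S2 has two bonded partners, the ring carbon and O1, and the drawing shows no stereocentre there. O1 bears the former H9.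

Which atoms take part? The five centres are O1, S2, S3, C9 and H9.

Which bonds change? H9-O1 is the new bond on the product side. H9-C9 breaks, as H9 passes from C9 to O1. S3-S2 breaks, which parts the two sulfur atoms into separate molecules. C9-S3 rises to a double bond. The sulfur-oxygen bond at S2 is drawn double in the reactant and single in the product.

Both levels are run on one set of geometries, from B3LYP-D3(BJ)/def2-SVP; electronic energies in the gas phase are used throughout; a reaction energy is the difference between the separate, relaxed molecules of the two sides. At M06-2X/def2-TZVP this step's reaction energy is 23.8 kcal/mol; at ωB97M-V/def2-TZVP it is 25.4 kcal/mol: the reaction energy shifts by +1.6 kcal/mol. Over 96 counted steps of this class, the median shift is +1.5 kcal/mol, with eight of ten between +0.9 kcal/mol and +2.0 kcal/mol; this step is among those counted and lies inside that span. With a further step of this class in hand, the class's rule gives that step's reaction energy at ωB97M-V/def2-TZVP as the one at M06-2X/def2-TZVP plus 1.5 kcal/mol, allowing 0.6 kcal/mol (how far that span reaches from its median); that margin is on the change of level alone. This step by the rule: 23.8 kcal/mol plus 1.5 kcal/mol comes to 25.3 kcal/mol; the value computed at ωB97M-V/def2-TZVP is 25.4 kcal/mol, 0.1 kcal/mol away, inside the margin; taken over unchanged, the value at M06-2X/def2-TZVP would lie 1.6 kcal/mol from the one at ωB97M-V/def2-TZVP.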